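`CC[N+:5]([B-:2](F)(F)[CH2:7][CH:4]=[CH2:6])=[C:3](C)C`

Both reactions share one skeleton. Boron B2 carries two fluorines and a chain of C7, C4 and C6, with the double bond between C4 and C6; B2 is also bonded to N5, which is doubly bonded to C3, and C3 bears two methyl groups. The ethyl member runs as `CC[N+:5]([B-:2](F)(F)[CH2:7][CH:4]=[CH2:6])=[C:3](C)C>>CC[N:5]([B:2](F)F)[C:3](C)(C)[CH2:6][CH:4]=[CH2:7]`, and the methyl member as `C[N+:5]([B-:2](F)(F)[CH2:7][CH:4]=[CH2:6])=[C:3](C)C>>C[N:5]([B:2](F)F)[C:3](C)(C)[CH2:6][CH:4]=[CH2:7]`. In each, C6-C3 forms and C7-B2 breaks in the same step, while C4-C7 rises to a double bond and C6-C4 and N5-C3 each drop to a single bond.

The one change is the group on N5: ethyl in one member, methyl in the other. N5 gains no new partner and loses none, yet it stands next to both C3, which gains a bond, and B2, which loses one. What does this change do to the barrier? How far has each bond come at the transition state, how evenly do the two move, and where does each step end?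

Unless something else is named, barriers are counted from the reactant at its lowest located minimum and given in electronic energy, in the gas phase, at ωB97M-V/def2-TZVP//B3LYP-D3(BJ)/def2-SVP. In the calculation, from the methyl member to the ethyl member the barrier in electronic energy above the reactant at its lowest located minimum at ωB97M-V/def2-TZVP//B3LYP-D3(BJ)/def2-SVP in the gas phase goes up by 3.3 kcal/mol, from 22.8 kcal/mol to 26.1 kcal/mol.

At each saddle point the reacting atoms form a ring of six atoms, in a boat shape. The bond orders are of Wiberg's kind, in the IAO basis, at B3LYP-D3(BJ)/def2-SVP. Now the two bonds at the atoms beside N5: C6-C3, forming at C3, then C7-B2, breaking at B2. How far has each come? The two members are about the same in the mean share of their change in bond order that the two forming and breaking bonds have made, the share of its change in bond order that C6-C3 has made and the share of its change in bond order that C7-B2 has made, all at the transition state. Within the methyl member, at the transition state of the methyl member, C7-B2 and C6-C3 are about equally far along.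

How evenly do the bonds change? The synchronicity at the transition state of the ethyl member, 0.93, is smaller than that at the transition state of the methyl member, 0.99. As for the place on the path, the transition state is central in both members.

The step ends in a structure such as `[CH2:7]=[CH:4][CH2:6][C:3](C)(C)[N:5](CC)[B:2](F)F`, where C3 carries the new chain and B2 keeps N5 and its two fluorines. The reaction energy in electronic energy between the reactant and the product, each at its lowest located minimum at ωB97M-V/def2-TZVP//B3LYP-D3(BJ)/def2-SVP in the gas phase for the methyl member, -14.6 kcal/mol, and that for the ethyl member, -13.6 kcal/mol, are about the same.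

The barriers can also be read at the level used for the geometries, where the barrier in electronic energy above the reactant at its lowest located minimum at B3LYP-D3(BJ)/def2-SVP in the gas phase for the methyl member, 18.4 kcal/mol, is lower than that for the ethyl member, 20.7 kcal/mol.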